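What has to be made and broken, atom by atom, when these two molecules combine: `C1CC1[C:7]([CH:6]=[CH2:8])=[CH2:1].O=C1OC(=O)[CH:2]=[CH:5]1>>O=C1OC(=O)[C@H:2]2[CH2:1][C:7](C3CC3)=[CH:6][CH2:8][C@@H:5]12`?

The step drawn here, read from left to right, is a Diels-Alder reaction.

Two new single bonds have to be made, C8-C5 and C1-C2. Neither molecule loses any bond outright; the changes elsewhere are changes of bond order. On the left, one molecule is an open chain of four carbons, C8, C6, C7 and C1, with double bonds between C8 and C6 and between C7 and C1. C8 and C1 are methylene ends, C6 carries one hydrogen, and C7 carries a cyclopropyl ring. The other molecule is a five-membered cyclic anhydride, four carbons and one oxygen, with two carbonyl groups. C5 and C2 are its two ring carbons joined by a double bond, each with one hydrogen and a carbonyl carbon as neighbours. On the right stands one molecule with two fused rings. C8-C6 drops to a single bond, C7-C1 drops to a single bond, and C5-C2 drops to a single bond, while C6-C7 rises to a double bond. The new ring has six members, C1, C2, C5, C8, C6 and C7, and shares C5-C2 with the anhydride ring. C2 and C5, each now bonded to a ring methylene carbon, are drawn as stereocentres with fixed configuration.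

One set of geometries, optimised at B3LYP-D3(BJ)/def2-SVP, serves both levels; each reaction energy is taken between the separate, relaxed molecules of the two sides; electronic energies in the gas phase are used throughout. At B3LYP-D3(BJ)/def2-SVP this step's reaction energy is -49.6 kcal/mol; at B3LYP-D3(BJ)/def2-TZVP it is -41.2 kcal/mol; the shift is +8.4 kcal/mol. For this class (4,069 counted steps), the median shift is +7.6 kcal/mol, with eight of ten between +5.0 kcal/mol and +8.9 kcal/mol; this step, one of those counted, lies inside that span. For a further step of this class, the estimate of the reaction energy at B3LYP-D3(BJ)/def2-TZVP is the value at B3LYP-D3(BJ)/def2-SVP plus 7.6 kcal/mol, usually to within 2.6 kcal/mol (how far the span above reaches from its median); that margin is on the change of level alone. This step by the rule: -49.6 kcal/mol plus 7.6 kcal/mol comes to -42.0 kcal/mol; at B3LYP-D3(BJ)/def2-TZVP the calculation gives -41.2 kcal/mol, 0.8 kcal/mol away, inside the margin.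

How often such an estimate holds was counted on some computed cases of the class; for further cases it may hold less often.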